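Which groups sit on the reacting atoms? The two reactants, `F[C:7]1=[CH:6][C@@H:3]2[CH:2]=[CH:8][C@H:9]1O2` and `COC(=O)C[C:7]1=[CH:6][C@H:3]2[CH:2]=[CH:8][C@@H:9]1O2`, share one bridged bicyclic skeleton. An oxygen bridges C3 and C9, one double bond joins C2 and C8, and another joins C6 and C7. C6 carries a hydrogen, and C7 carries the group that varies. In the fluoro member a fluorine sits directly on C7. In the (methoxycarbonyl)methyl member a methylene joins C7 to the ester group.

Which bonds must go? C3-C6 breaks and C9-C7 breaks in the same step. The oxygen, C2, C3, C8 and C9 leave as furan, and C6 and C7 leave as an alkyne that keeps the group. The varied group therefore stands on an atom that loses a bond, next to C6, which loses the other.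

What should the change do? The forecaster reasoned that C7 would move from a trigonal alkene carbon toward a linear alkyne carbon. It reasoned that fluorine would tolerate the trigonal carbon and be uncomfortable on the linear one. The fluoro transition state should therefore be pushed up relative to its reactant. The methylene should insulate the ester group, and the (methoxycarbonyl)methyl group should act much like a plain alkyl substituent. The forecaster expected the (methoxycarbonyl)methyl member to have the lower barrier and guessed a definite gap between the two.

What follows is electronic energy at ωB97M-V/def2-TZVP on geometries from B3LYP-D3(BJ)/def2-SVP in the gas phase wherever nothing else is named, with each barrier counted from the reactant at its lowest located minimum. On the order of the two barriers, the blind forecast that the (methoxycarbonyl)methyl member would have the lower barrier holds: the barrier in electronic energy above the reactant at its lowest located minimum at ωB97M-V/def2-TZVP//B3LYP-D3(BJ)/def2-SVP in the gas phase for the fluoro member, 50.0 kcal/mol, is higher than that for the (methoxycarbonyl)methyl member, 41.9 kcal/mol. The blind forecast of 3.0 kcal/mol for the gap by which the (methoxycarbonyl)methyl member would lie below the other, both barriers taken in electronic energy above the reactant at its lowest located minimum at ωB97M-V/def2-TZVP//B3LYP-D3(BJ)/def2-SVP in the gas phase, came out 5.1 kcal/mol too small. In the calculation, the barrier in electronic energy above the reactant at its lowest located minimum at ωB97M-V/def2-TZVP//B3LYP-D3(BJ)/def2-SVP in the gas phase of the (methoxycarbonyl)methyl member lies 8.1 kcal/mol below that of the fluoro member. The barrier in electronic energy above the reactant at its lowest located minimum at B3LYP-D3(BJ)/def2-SVP in the gas phase for the fluoro member, 43.5 kcal/mol, is higher than that for the (methoxycarbonyl)methyl member, 36.3 kcal/mol.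

What do the two transition states look like? For what comes now, by bond order is meant the Wiberg bond order in the IAO basis, by charge the IAO charge, at B3LYP-D3(BJ)/def2-SVP. C9-C7 is the bond that ends at the varied atom, and its partner is C3-C6. At the transition state of the fluoro member, C3-C6 is further along than C9-C7. At the transition state of the (methoxycarbonyl)methyl member, C9-C7 and C3-C6 are about equally far along.

How evenly do the two bonds change? The synchronicity at the transition state of the (methoxycarbonyl)methyl member, 0.98, is larger than that at the transition state of the fluoro member, 0.88.

And the side that becomes furan, with C3 and C9? The two members are about the same in the mean share of their change in bond order that the two breaking bonds have made, the charge on C3 and the charge on C9, all at the transition state.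

Where does the step end, once furan and the alkyne have separated? The reaction energy in electronic energy between the separate, relaxed molecules of the two sides at ωB97M-V/def2-TZVP//B3LYP-D3(BJ)/def2-SVP in the gas phase for the (methoxycarbonyl)methyl member, 16.3 kcal/mol, is lower than that for the fluoro member, 26.9 kcal/mol.

What sits on the two carbons that leave as the alkyne? Take C7, the carbon with the group: the charge on C7 at the transition state of the fluoro member, 0.21 e, is more positive than that at the transition state of the (methoxycarbonyl)methyl member, -0.06 e. Then comes its neighbour C6: the charge on C6 at the transition state of the fluoro member, -0.33 e, is more negative than that at the transition state of the (methoxycarbonyl)methyl member, -0.23 e.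

Does the charge on C6 go along with the barrier here?

In this pair the lower barrier in electronic energy above the reactant at its lowest located minimum at ωB97M-V/def2-TZVP//B3LYP-D3(BJ)/def2-SVP in the gas phase goes with the less negative charge on C6 at the transition state.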